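The forecaster saw the drawn structures, the list of bonds that change, and the method to be used. It saw no energy, no optimised geometry and no bond order. The reaction before it was `[H]/N=[CH:2]\[C:6](=[O:1])[NH:8]O>>[O+:1]#[C-:6].[H]/N=[CH:2]\[NH:8]O`.

What do the structures say by themselves? In `[H]/N=[CH:2]\[C:6](=[O:1])[NH:8]O` the carbonyl carbon C6 sits between the imine carbon C2 and the nitrogen N8, which carries a hydroxyl group. The products are `[C-:6]#[O+:1]` and `[H]/N=[CH:2]\[NH:8]O`. C6 has to let go of both neighbours: C6-C2 breaks and N8-C6 breaks. The two atoms left without it are joined, so that N8-C2 forms. The reacting atoms C2, C6 and N8 make up a ring of three atoms at the transition state.

How high did the forecaster set the barrier? The forecaster reasoned that two bonds to C6 must be stretched before the departing fragment has its strong carbon-oxygen bond complete, so that the cost should be high from the outset. It reasoned that the imine on the migrating carbon could steady the bridged arrangement. The forecaster thought that the hydroxyl group on N8 would loosen the bond to C6, and that it would make the nitrogen readier to take up C2. The forecaster concluded that these features would take something off the barrier and that it would remain costly all the same.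

Where on the path did it look for the saddle point, and with what lengths? The forecaster assumed that the energies of the two ends would differ little, so that the transition state should lie in the middle of the path. The forecaster pictured the new bond as long and incomplete in the bridged geometry. It reasoned that the amide bond would be stretched beyond its starting value and that it would still be unsevered.

Now the geometry of the calculation, beginning with the bond that is made. The optimised saddle point has N8-C2 at 1.75 Å at the transition state, against N8-C2 at 1.39 Å at the product end of the path. The blind forecast of 1.95 Å for N8-C2 at the transition state came out 0.20 Å too long.

The amide bond comes next. It starts with N8-C6 at 1.37 Å at the reactant end of the path, and the saddle point shows N8-C6 at 1.83 Å at the transition state. On this distance, the forecast of 1.85 Å for N8-C6 came out 0.02 Å too long, which counts as a hit.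

What of the third side of the ring? The computed structures have C6-C2 at 1.52 Å at the reactant end of the path and C6-C2 at 1.54 Å at the transition state.

How far has each bond come? A convention is needed for this: by bond order is meant the Wiberg bond order in the IAO basis, by charge the IAO charge, at B3LYP-D3(BJ)/def2-SVP. For the two bonds to nitrogen, N8-C2 stands at 48% of its change in bond order at the transition state, and N8-C6 stands at 59% of its change in bond order. For the carbon-carbon bond, C6-C2 stands at 11% of its change in bond order. Over the ring, the three forming and breaking bonds have made 39% of their change in bond order on average. As for the place of the saddle point, the blind forecast that the transition state would be central does not hold: the saddle point is early.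

The height of the step remains. The convention for energies is this: what follows is electronic energy at ωB97M-V/def2-TZVP on geometries from B3LYP-D3(BJ)/def2-SVP in the gas phase wherever nothing else is named, with each barrier counted from the minimum at the reactant end of the path. The climb from `[H]/N=C\C(=O)NO` comes out as an 80.4 kcal/mol barrier in electronic energy above the minimum at the reactant end of the path at M06-2X/def2-TZVP//B3LYP-D3(BJ)/def2-SVP in the gas phase. Beside it the calculation finds an 80.7 kcal/mol barrier in electronic energy above the minimum at the reactant end of the path at ωB97M-V/def2-TZVP//B3LYP-D3(BJ)/def2-SVP in the gas phase. The blind forecast of 62.0 kcal/mol for the barrier in electronic energy above the minimum at the reactant end of the path at ωB97M-V/def2-TZVP//B3LYP-D3(BJ)/def2-SVP in the gas phase came out 18.7 kcal/mol too low.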